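In the sulfine `CCC/[CH:3]=[S+:5]/[O-:1]`, C3 bears a propyl group and one hydrogen and is double-bonded to S5, which carries the positive formal charge and also O1, with the negative one. In the alkyne `FC(F)(F)[C:8]#[CH:9]`, C8 bears the trifluoromethyl group and C9 the terminal hydrogen. The drawn product `CCC[C@@H:3]1[S:5][O:1][C:8](C(F)(F)F)=[CH:9]1` is a five-membered ring of C3, S5, O1, C8 and C9, with the propyl group on C3 and the trifluoromethyl group on C8. Bonds C3-C9 and O1-C8 form, C3-S5 drops to a single bond, and C9-C8 drops to a double bond. The step drawn here, read from left to right, is a 1,3-dipolar cycloaddition of a sulfine (a thiocarbonyl oxide) to an alkyne.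

The forecaster reasoned that the trifluoromethyl group would lower the empty orbital of the alkyne and narrow its gap to the dipole. The forecaster assumed that the carbon-sulfur pi bond of the sulfine was weak. Bending at both alkyne carbons should cost some energy on the way to the transition state. The forecaster reasoned that the step would spend that weak pi bond and one alkyne pi bond. It reasoned that a carbon-carbon and a carbon-oxygen bond would be gained in return. The whole step should run strongly downhill.

Barriers are counted from the separated molecules; unless something else is named they are given in electronic energy, in the gas phase, at ωB97M-V/def2-TZVP//B3LYP-D3(BJ)/def2-SVP. The calculation gives an 18.8 kcal/mol barrier in electronic energy above the separated molecules at ωB97M-V/def2-TZVP//B3LYP-D3(BJ)/def2-SVP in the gas phase. On the height of this climb, the blind forecast of 13.0 kcal/mol for the barrier in electronic energy above the separated molecules at ωB97M-V/def2-TZVP//B3LYP-D3(BJ)/def2-SVP in the gas phase came out 5.8 kcal/mol too low.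

The same saddle point can be read in other kinds of energy. With zero-point energy the step has a 19.6 kcal/mol barrier in electronic energy with zero-point energy above the separated molecules at ωB97M-V/def2-TZVP//B3LYP-D3(BJ)/def2-SVP in the gas phase. Enthalpy comes next, with a 19.2 kcal/mol barrier in enthalpy above the separated molecules at ωB97M-V/def2-TZVP//B3LYP-D3(BJ)/def2-SVP in the gas phase. The quantity that enters a rate constant compares the transition state with its starting point at a stated temperature and standard state, with every thermal term counted. The harmonic treatment gives a 31.6 kcal/mol barrier in free energy (harmonic, 1 atm) above the separated molecules at ωB97M-V/def2-TZVP//B3LYP-D3(BJ)/def2-SVP in the gas phase. Grimme's treatment of the low modes gives a 32.6 kcal/mol barrier in free energy (low modes after Grimme, 1 atm) above the separated molecules at ωB97M-V/def2-TZVP//B3LYP-D3(BJ)/def2-SVP in the gas phase. For the molar standard state the harmonic treatment yields a 29.7 kcal/mol barrier in free energy (harmonic, 1 M) above the separated molecules at ωB97M-V/def2-TZVP//B3LYP-D3(BJ)/def2-SVP in the gas phase, and the low-mode treatment yields a 30.7 kcal/mol barrier in free energy (low modes after Grimme, 1 M) above the separated molecules at ωB97M-V/def2-TZVP//B3LYP-D3(BJ)/def2-SVP in the gas phase.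

The two partners also form a minimum of their own, and from it the step has a 20.9 kcal/mol barrier in electronic energy above the complex of the two partners at ωB97M-V/def2-TZVP//B3LYP-D3(BJ)/def2-SVP in the gas phase. The same zero carries a 24.4 kcal/mol barrier in free energy (harmonic, 1 M) above the complex of the two partners at ωB97M-V/def2-TZVP//B3LYP-D3(BJ)/def2-SVP in the gas phase.

Now to where the step leads. The step shows a reaction energy in electronic energy between the separate, relaxed molecules of the two sides at ωB97M-V/def2-TZVP//B3LYP-D3(BJ)/def2-SVP in the gas phase that comes to -56.9 kcal/mol. The blind forecast of -38.0 kcal/mol for the reaction energy in electronic energy between the separate, relaxed molecules of the two sides at ωB97M-V/def2-TZVP//B3LYP-D3(BJ)/def2-SVP in the gas phase came out 18.9 kcal/mol too high. The path shows a reaction energy in electronic energy between the minima at the two ends of the path at ωB97M-V/def2-TZVP//B3LYP-D3(BJ)/def2-SVP in the gas phase that comes to -53.8 kcal/mol. The same path has a reaction energy in electronic energy between the minima at the two ends of the path at B3LYP-D3(BJ)/def2-SVP in the gas phase that comes to -64.3 kcal/mol.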